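In the reactant `C[Si](C)(C)C[CH2:8][C:2](=O)[CH:9]=[N+:6]=[N-:4]`, the carbonyl carbon C2 has two neighbours: C9, which bears the diazo group, and the methylene carbon C8. The next carbon along the chain from C8 is a second methylene, and this one carries the trimethylsilyl group. The reaction `C[Si](C)(C)C[CH2:8][C:2](=O)[CH:9]=[N+:6]=[N-:4]>>C[Si](C)(C)C[CH2:8][CH:9]=[C:2]=O.[N:6]#[N:4]` moves the chain from C2 to C9: C8-C2 breaks and C8-C9 forms in the same step. C9-N6 breaks as well, and N6 and N4 leave as `N#N`. C2-C9 rises to a double bond, which gives the ketene `C[Si](C)(C)CCC=C=O`.

The saddle point and the minima on both sides were optimised at B3LYP-D3(BJ)/def2-SVP in the gas phase, and every other level named here is a single point on those geometries. How high is the barrier at each level, what reaction energy does each level give, and how far does each barrier stand from that of the geometry's own level? Unless something else is named, an energy here is an electronic energy at B3LYP-D3(BJ)/def2-SVP in the gas phase, and a barrier is counted from the reactant at its lowest located minimum.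

For the geometry's own level, the step has a barrier in electronic energy above the reactant at its lowest located minimum at B3LYP-D3(BJ)/def2-SVP in the gas phase that comes to 44.4 kcal/mol. The first single point gives a barrier in electronic energy above the reactant at its lowest located minimum at B3LYP-D3(BJ)/6-31G(d)//B3LYP-D3(BJ)/def2-SVP in the gas phase that comes to 41.6 kcal/mol. Turning to the next functional, the calculation has a barrier in electronic energy above the reactant at its lowest located minimum at M06-2X/6-31G(d)//B3LYP-D3(BJ)/def2-SVP in the gas phase that comes to 40.8 kcal/mol. The single point after that yields a barrier in electronic energy above the reactant at its lowest located minimum at PBE0-D3(BJ)/def2-TZVP//B3LYP-D3(BJ)/def2-SVP in the gas phase that comes to 41.5 kcal/mol. Two single points remain, and the first of them yields a barrier in electronic energy above the reactant at its lowest located minimum at ωB97X-D/6-311+G(d,p)//B3LYP-D3(BJ)/def2-SVP in the gas phase that comes to 36.8 kcal/mol. The second has a barrier in electronic energy above the reactant at its lowest located minimum at ωB97X-D/def2-TZVP//B3LYP-D3(BJ)/def2-SVP in the gas phase that comes to 37.4 kcal/mol.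

Now the reaction energies, in the same sequence of levels. For the geometry's own level, the step has a reaction energy in electronic energy between the separate, relaxed molecules of the two sides at B3LYP-D3(BJ)/def2-SVP in the gas phase that comes to -20.8 kcal/mol. The first single point gives a reaction energy in electronic energy between the separate, relaxed molecules of the two sides at B3LYP-D3(BJ)/6-31G(d)//B3LYP-D3(BJ)/def2-SVP in the gas phase that comes to -22.0 kcal/mol. Next comes a reaction energy in electronic energy between the separate, relaxed molecules of the two sides at M06-2X/6-31G(d)//B3LYP-D3(BJ)/def2-SVP in the gas phase that comes to -27.5 kcal/mol. The single point after that yields a reaction energy in electronic energy between the separate, relaxed molecules of the two sides at PBE0-D3(BJ)/def2-TZVP//B3LYP-D3(BJ)/def2-SVP in the gas phase that comes to -23.6 kcal/mol. The remaining two have a reaction energy in electronic energy between the separate, relaxed molecules of the two sides at ωB97X-D/6-311+G(d,p)//B3LYP-D3(BJ)/def2-SVP in the gas phase that comes to -30.1 kcal/mol and a reaction energy in electronic energy between the separate, relaxed molecules of the two sides at ωB97X-D/def2-TZVP//B3LYP-D3(BJ)/def2-SVP in the gas phase that comes to -30.3 kcal/mol.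

What separates each single point from the geometry's own level, barrier by barrier? Taking the levels in the same sequence, set against B3LYP-D3(BJ)/def2-SVP, B3LYP-D3(BJ)/6-31G(d)//B3LYP-D3(BJ)/def2-SVP lowers the barrier, counted from the reactant at its lowest located minimum, by 2.9 kcal/mol, both in electronic energy in the gas phase. For the next level, set against B3LYP-D3(BJ)/def2-SVP, M06-2X/6-31G(d)//B3LYP-D3(BJ)/def2-SVP lowers the barrier, counted from the reactant at its lowest located minimum, by 3.6 kcal/mol, both in electronic energy in the gas phase. Moving on, set against B3LYP-D3(BJ)/def2-SVP, PBE0-D3(BJ)/def2-TZVP//B3LYP-D3(BJ)/def2-SVP lowers the barrier, counted from the reactant at its lowest located minimum, by 2.9 kcal/mol, both in electronic energy in the gas phase. Of the remaining two, the first is this: set against B3LYP-D3(BJ)/def2-SVP, ωB97X-D/6-311+G(d,p)//B3LYP-D3(BJ)/def2-SVP lowers the barrier, counted from the reactant at its lowest located minimum, by 7.6 kcal/mol, both in electronic energy in the gas phase. For the final single point, set against B3LYP-D3(BJ)/def2-SVP, ωB97X-D/def2-TZVP//B3LYP-D3(BJ)/def2-SVP lowers the barrier, counted from the reactant at its lowest located minimum, by 7.0 kcal/mol, both in electronic energy in the gas phase.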